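Start with the groups around the reacting atoms in `C/C(C1OCCO1)=[C:6]1\[CH2:5][C:9](=O)[O:7]1>>CC(C1OCCO1)=[C:6]=[CH2:5].O=[C:9]=[O:7]`: C9 is a carbonyl carbon, C5 is a methylene, and C6 carries a double bond out of the ring. As drawn, from left to right, this step is a loss of carbon dioxide from a 4-alkylidene beta-lactone to an allene. C5, C6, C9 and O7 make up the four-membered ring of `C/C(=[C:6]1\[CH2:5][C:9](=O)[O:7]1)C1OCCO1`, where O7 links C9 to C6 and C5 is the other link between the same two carbons. The outer carbon of the double bond on C6 bears a methyl group and a five-membered ring with two oxygens, attached through the carbon between those oxygens. Two ring bonds break, C5-C9 and O7-C6. C5-C6 rises to a double bond, and C9-O7 rises to a double bond. What is new comes in two molecules: carbon dioxide `O=[C:9]=[O:7]`, where C9 now bears two double-bonded oxygens, and the allene `[CH2:5]=[C:6]=C(C)C1OCCO1`, where C6 now bears two double bonds and C5 is a terminal methylene. Measured from the reactant at its lowest located minimum, the two barriers share one level, B3LYP-D3(BJ)/def2-SVP in the gas phase, which also gave geometries and harmonic frequencies; in this class one molecule passes through the saddle point. Vibrations keep half a quantum each even at absolute zero: the zero-point energy; its change on the way to the saddle point goes into the barrier. This step's barrier goes from 47.8 kcal/mol in electronic energy to 45.3 kcal/mol with zero-point energy: by -2.5 kcal/mol. In the 60 steps counted for this class the median correction is -3.0 kcal/mol, four in five from -3.3 kcal/mol to -2.7 kcal/mol; this step's correction lies over that range. For a further step of the class: its electronic barrier less 3.0 kcal/mol, margin 0.3 kcal/mol: enough in at least four of five counted steps. 47.8 kcal/mol less 3.0 kcal/mol leaves 44.8 kcal/mol; computed: 45.3 kcal/mol; the gap, 0.5 kcal/mol, lies outside the margin.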